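Notes to self on the ethyl-transfer urea step. What the forecaster could see: the two reactants `C[NH:7][CH2:6]C` and `N[N:9]=[C:5]=O`, the product `C[NH:7][C:5](=O)[N:9](N)[CH2:6]C`, the list of bonds that change, and the level and medium asked for. What it could not see: any length, bond order, charge or energy from the calculation.

Reading the drawn structures myself. N7 carries a methyl group, a hydrogen and the ethyl group through C6. C5 is the middle carbon of the cumulated unit, and N9 carries the amino group. In the product N7 is bonded to C5, and C6 is bonded to N9. So N7-C5 forms, C6-N9 forms, and C6-N7 breaks. The drawn double bond N9-C5 drops to a single bond. The reacting atoms N7, C5, N9 and C6 make a ring of four atoms at the transition state.

Now the forecast. The forecaster reasoned that attack of N7 on C5 should be the easy part of the event. It thought that the methyl group on N7 and the neighbouring carbonyl would help that attack. The forecaster judged the shift of the ethyl carbon to be the costly part, since C6 would have to sit between two nitrogens inside a small ring with poorly aligned lone pairs. The forecaster thought the amino group on N9 would add only slight nucleophilicity. It therefore expected a barrier above what a plain urea formation would need. For the geometry, the forecaster expected N7-C5 to stand close to a single-bond length at the saddle point, and it expected C6-N7 to be considerably stretched. The forecaster held that an advanced addition set against an unfinished alkyl shift should give a central transition state.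

Now the calculation, geometry to begin with. The saddle point shows lengths of 1.48 Å for N7-C5 and 2.30 Å for C6-N9 and 2.17 Å for C6-N7 at the transition state. A note on definitions for the next lines: by bond order is meant the Wiberg bond order in the IAO basis, by charge the IAO charge, at B3LYP-D3(BJ)/def2-SVP on the data set's geometries. The calculation gives an N7-C5 bond order of 0.88 at the transition state, a C6-N9 bond order of 0.30 and a C6-N7 bond order of 0.36. For the fourth bond of the ring it gives an N9-C5 bond order of 1.40. On how far each bond has come: N7-C5 has made 77% of its change in bond order, and C6-N7 has made 64% of its change in bond order. For the third bond, C6-N9 has made 31% of its change in bond order. Comparing the two forming bonds, at the transition state, N7-C5 is further along than C6-N9. Comparing the two bonds at C6, C6-N7 is further along than C6-N9 at the transition state. As an overall figure, on average the three forming and breaking bonds stand at 57% of their change in bond order at the transition state. The charges in the four-membered ring come out as a charge of 0.42 e on C5, a charge of -0.32 e on N9 and a charge of -0.30 e on N7. The calculation puts a charge of -0.08 e on C6.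

Energies next, with the convention noted once: barriers are counted from the separate reactants, each as the data set optimised it on its own; unless something else is named they are given in electronic energy, in the gas phase, at B3LYP-D3/TZVP. The energies are the RGD1 data set's own, at B3LYP-D3/TZVP; the set assigned the saddle point to this reaction with a trained classifier and reports no path followed from it at a DFT level; bond orders and charges are ours, at B3LYP-D3(BJ)/def2-SVP on the data set's geometries. The calculation gives a 46.3 kcal/mol barrier in electronic energy at B3LYP-D3/TZVP in the gas phase (above the separate reactants, each as the data set optimised it on its own). For the two sides it gives a reaction energy of -35.7 kcal/mol in electronic energy at B3LYP-D3/TZVP in the gas phase (between the molecules of the two sides, each as the data set optimised it on its own). For the way back it gives a reverse barrier of 82.1 kcal/mol in electronic energy at B3LYP-D3/TZVP in the gas phase (above the product as the data set optimised it on its own).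

Verdicts, item by item. On the height: the blind forecast of 48.0 kcal/mol for the barrier in electronic energy at B3LYP-D3/TZVP in the gas phase (above the separate reactants, each as the data set optimised it on its own) came out 1.7 kcal/mol too high, which counts as a hit. On the forming urea bond: the blind forecast of 1.58 Å for N7-C5 at the transition state came out 0.10 Å too long, which counts as a hit. On the breaking bond: the forecast of 2.05 Å for C6-N7 came out 0.12 Å too short, which counts as a hit. On the look of the saddle point: the blind forecast that the transition state would be central holds: the transition state is central.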